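`O=C(c1ccc[c:9](-[c:7]2[n:2][o:5][c:3](=O)[o:8]2)c1)C(F)(F)F`

The bonds you have to deal with are C9-N2, which must be made, and C9-C7, N2-O5 and C3-O8, which must be broken, and this is the reaction that holds them: `O=C(c1ccc[c:9](-[c:7]2[n:2][o:5][c:3](=O)[o:8]2)c1)C(F)(F)F>>O=C(c1ccc[c:9]([N:2]=[C:7]=[O:8])c1)C(F)(F)F.O=[C:3]=[O:5]`. As drawn, from left to right, this step is a loss of carbon dioxide from a dioxazolone to an isocyanate (the Lossen type).

What are you looking at in the reactant? You have a benzene ring with two substituents, meta to each other. One is a trifluoroacetyl group, a ketone carbonyl with a trifluoromethyl group on its carbon, and none of its bonds changes as drawn. The other is a ring of five atoms, joined to the benzene ring through C9-C7. C9 is a benzene carbon, so its remaining two neighbours are carbons of that ring.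

Now walk round the small ring. C7 has a double bond to N2, N2 is bonded to O5, O5 to C3, C3 to O8, and O8 closes the ring at C7. C3 also bears a carbonyl oxygen outside the ring, and none of the five ring atoms carries a hydrogen.

What is new in the products? The five-membered ring is gone, and there are two molecules in its place. In the new C9-N2 bond, the benzene carbon now bears nitrogen in place of carbon. N2 keeps its double bond to C7, and C7-O8 rises to a double bond, which gives the chain of N2, C7 and O8. C3 leaves with its carbonyl oxygen and with O5, as O5-C3 rises to a double bond, and that fragment is carbon dioxide.

Electronic energies in the gas phase, barriers from the reactant at its lowest located minimum; both levels on geometries from B3LYP-D3(BJ)/def2-SVP. At B3LYP-D3(BJ)/def2-SVP this step's barrier is 42.5 kcal/mol, at B3LYP-D3(BJ)/def2-TZVP 38.1 kcal/mol: a move by -4.4 kcal/mol. The class's own record, 132 steps computed alike: a median move of -3.9 kcal/mol, eight of ten from -4.5 kcal/mol to -3.1 kcal/mol: this step lies inside that span. What to allow for on a next step of this class computed alike: 0.8 kcal/mol around the barrier at B3LYP-D3(BJ)/def2-SVP with the class's median added, as in eight of ten or more of these steps. Held against this step: the sum, 38.6 kcal/mol, lies 0.5 kcal/mol from the barrier at B3LYP-D3(BJ)/def2-TZVP, 38.1 kcal/mol: inside the allowance.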